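Before any number is trusted, the structures have to be read. In `CCC/[CH:1]=[CH:2]/[CH2:7][O:4][C:9]#[N:8]` a propyl chain sits on C1, and C1 is joined by a double bond to C2. C2 carries the methylene carbon C7, and C7 is bound to the oxygen O4 of a cyanate group, in which O4 holds C9 and C9 holds the terminal nitrogen N8 by a triple bond. In `CCC[C@H:1]([CH:2]=[CH2:7])[N:8]=[C:9]=[O:4]` the propyl chain is still on C1, but C1 now bears N8, and the carbon next to it belongs to a vinyl group. What must happen in between? N8-C1 forms and O4-C7 breaks. C7-C2 rises to a double bond, while C2-C1 drops to a single bond. Within the heteroatom group, C9-O4 rises to a double bond, and the nitrogen-carbon triple bond ends as a double bond, giving an isocyanate group on a carbon that has become a stereocentre. At the saddle point the reacting atoms form a ring of six atoms: C1, C2, C7, O4, C9 and N8.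

The saddle point and the minima on both sides were optimised at B3LYP-D3(BJ)/def2-SVP; the other levels are single points on those geometries. How high is the barrier, and how does its value depend on the level named beside it? A convention has to be fixed before that can be asked: unless something else is named, an energy here is an electronic energy at B3LYP-D3(BJ)/def2-SVP in the gas phase, and a barrier is counted from the reactant at its lowest located minimum.

For the geometry's own level the calculation finds a 13.5 kcal/mol barrier in electronic energy above the reactant at its lowest located minimum at B3LYP-D3(BJ)/def2-SVP in the gas phase. What does the same functional and basis set give when the dispersion term is left away? The answer is a 15.9 kcal/mol barrier in electronic energy above the reactant at its lowest located minimum at B3LYP/def2-SVP//B3LYP-D3(BJ)/def2-SVP in the gas phase. What of the other functional in the same basis set? Here the computed value is a 16.8 kcal/mol barrier in electronic energy above the reactant at its lowest located minimum at PBE0-D3(BJ)/def2-SVP//B3LYP-D3(BJ)/def2-SVP in the gas phase. And with the other basis set? That single point yields a 15.0 kcal/mol barrier in electronic energy above the reactant at its lowest located minimum at PBE0-D3(BJ)/def2-TZVP//B3LYP-D3(BJ)/def2-SVP in the gas phase.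

Where does the step end in energy? At the geometry's own level there is a reaction energy in electronic energy between the separate, relaxed molecules of the two sides at B3LYP-D3(BJ)/def2-SVP in the gas phase that comes to -29.5 kcal/mol. Taking the dispersion term away leaves a reaction energy in electronic energy between the separate, relaxed molecules of the two sides at B3LYP/def2-SVP//B3LYP-D3(BJ)/def2-SVP in the gas phase that comes to -27.8 kcal/mol. Next stands a reaction energy in electronic energy between the separate, relaxed molecules of the two sides at PBE0-D3(BJ)/def2-SVP//B3LYP-D3(BJ)/def2-SVP in the gas phase that comes to -31.3 kcal/mol. The last level has a reaction energy in electronic energy between the separate, relaxed molecules of the two sides at PBE0-D3(BJ)/def2-TZVP//B3LYP-D3(BJ)/def2-SVP in the gas phase that comes to -28.5 kcal/mol.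

Now the shifts of the barrier, in the same order. As for the dispersion term, at B3LYP-D3(BJ)/def2-SVP, in electronic energy, the D3(BJ) dispersion term lowers the barrier, counted from the reactant at its lowest located minimum, by 2.4 kcal/mol. Set against B3LYP-D3(BJ)/def2-SVP, PBE0-D3(BJ)/def2-SVP//B3LYP-D3(BJ)/def2-SVP raises the barrier, counted from the reactant at its lowest located minimum, by 3.3 kcal/mol, both in electronic energy in the gas phase. Set against B3LYP-D3(BJ)/def2-SVP, PBE0-D3(BJ)/def2-TZVP//B3LYP-D3(BJ)/def2-SVP raises the barrier, counted from the reactant at its lowest located minimum, by 1.5 kcal/mol, both in electronic energy in the gas phase.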